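A methyl group, a formyl group and a carboxyl group all sit on one nitrogen in the step `C[N:3]([CH:2]=O)[C:1](O)=[O:6]>>C/[N:3]=[C:1](\O)[O:6][CH:2]=O`. In this step a carbon-oxygen bond forms, a carbon-nitrogen bond breaks, a carbon-nitrogen single bond becomes a double bond and a carbon-oxygen double bond becomes a single bond; the steps of its class, steps that start from one molecule, taken from two public data sets and computed anew, all share this pattern of bonds between the same elements. In the steps of one class the same bonds change and the same ones share an atom; the members have at most 10 non-hydrogen atoms.

What is the reactant? It is a carbamic acid whose nitrogen carries a formyl group as well as a methyl group. N3 is a tertiary nitrogen, bonded to the methyl carbon, to the formyl carbon C2 and to the acid carbon C1. C2 bears one hydrogen and a doubly bonded oxygen. C1 bears a hydroxyl group and the doubly bonded oxygen O6.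

Which bonds change, and between which atoms? C2-O6 forms and N3-C2 breaks, and the formyl group is then bonded to O6 in place of N3. N3-C1 rises to a double bond, and C1-O6 drops to a single bond.

Which atoms take part at the saddle point? There, C1, C2, N3 and O6 form a ring of four atoms.

What does the product hold that is new? N3 now carries its methyl group and a double bond to C1, and the formyl group stands on oxygen, with O6 as the link between C1 and C2.

Measured from the minimum at the reactant end of the path, the two barriers share one level, B3LYP-D3(BJ)/def2-SVP, which also gave geometries and harmonic frequencies; the gas counts as ideal, 1 atm, 298.15 K; in this class one molecule passes through the saddle point. A free energy of activation holds more than the electronic barrier: the changes in zero-point energy and thermal enthalpy, and the entropy change times minus the temperature. -1.7 kcal/mol: that is the correction of this step, whose barrier is 41.2 kcal/mol in electronic energy and 39.5 kcal/mol in free energy. -2.3 kcal/mol is the median correction over 111 of the class's steps, and -3.1 kcal/mol to -1.1 kcal/mol holds four in five of them; the step told here lies inside that range. Taking 2.3 kcal/mol off the electronic barrier of each of these steps gave the one in free energy to within 1.2 kcal/mol in at least four cases in five: the margin to keep. Here: 38.9 kcal/mol with the median correction, 39.5 kcal/mol by the calculation: 0.6 kcal/mol apart, inside the margin.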